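The forecaster could see the structures and the bonds that change. It could see none of the calculated numbers. The step as drawn is `N/C(Nc1ccc(cc1)F)=N\c1ncc(cn1)C(c1[c:1]([cH:9][c:2](OC)cc1)O)=O.[CH3:4]>>O([C:2]1=CC=C(C(=O)c2cnc(nc2)/N=C(\N)Nc2ccc(F)cc2)[C:1](O)[C@H:9]1[CH3:4])C`.

As drawn, the step is an attack of a small carbon radical on a ring carbon of a six-membered aromatic ring.

Which atoms take part? C9 is a ring carbon bearing one hydrogen, and it stands between C1, which bears the hydroxyl group, and C2, which bears the methoxy group. One bond forms, C9-C4, between that ring carbon and the methyl carbon. In the drawn product C1-C9 and C2-C9 are single bonds.

How high should the barrier be? The forecaster reasoned that the ring would give up its aromatic character in exchange for a new sigma bond and a delocalized radical. It thought this loss would impose a real barrier. The forecaster expected the unpaired electron to be shared over C1, C2 and the carbon para to C9. It thought the two oxygen donors would stabilize that radical through their lone pairs. The forecaster judged that the polar effects of the acyl group and the methyl radical should partly cancel. It expected a barrier close to that for methyl addition to a simple arene, perhaps slightly lower. The forecaster reasoned that radical stabilization and long-range dispersion attraction might bring about that small reduction. It assumed that an electronic energy would exclude the zero-point corrections that would raise the barrier.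

How long should the forming bond be? The forecaster reasoned that the transition state should be early and reactant-like. It expected C9-C4 to be long compared with its final length. The forecaster thought additions of this type would have a characteristic forming-bond length, and it committed to a figure on that ground.

What height does the calculation give? For the energies that come next, gas-phase electronic energy is meant, counted from the separate molecules. The origin of both geometries and energies is OrbMol v2, which is a neural network potential. For the addition at C9, the calculation yields a barrier of 8.7 kcal/mol. The blind forecast of 8.0 kcal/mol for the barrier came out 0.7 kcal/mol too low. A single starting conformer underlies the barrier.

What does the whole step come to? The two sides differ by a -15.9 kcal/mol reaction energy, between the separate, relaxed molecules of both sides.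

How do the ring bonds at C9 compare across the three structures? The reactant has C1-C9 measuring 1.40 Å at the reactant end of the path and a C2-C9 distance of 1.38 Å at the path's reactant end. The transition state has a C1-C9 separation of 1.42 Å at the transition state and a C2-C9 distance of 1.41 Å in the transition structure. The product has C1-C9 measuring 1.50 Å at the path's product end and a C2-C9 distance of 1.50 Å at the path's end.

Now the new bond. The optimised product has a C9-C4 length of 1.54 Å at the end of the path. The saddle point has a C9-C4 length of 2.17 Å at the transition state. The forecast of 2.27 Å for C9-C4 lay 0.10 Å too long. The potential mimics ωB97M-V/def2-TZVPD. The energy of the separated reactants was raised by four tenths of a kcal/mol, to match DFT on similar steps.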